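How far along its path does the saddle point of this step lie, and does it stand with the rest of its class: `CS[C:5](=[S:2])[O:3][CH2:1][C@@H:7](C)C(F)(F)F>>CS[C:5]([SH:2])=[O:3].C[C:7](C(F)(F)F)=[CH2:1]`?

Let us begin with the bonds that have to be made and broken. H7-S2 forms, H7-C7 breaks and C1-O3 breaks. Three further bonds change their order as drawn: C7-C1 rises to a double bond, O3-C5 rises to a double bond and C5-S2 drops to a single bond.

As drawn, from left to right, this step is a Chugaev elimination.

Now take the molecules one at a time, and read the reactant, `CS[C:5](=[S:2])[O:3][CH2:1][C@@H:7](C)C(F)(F)F`, from its left end. A methyl group sits on a sulfur atom, and that sulfur is bonded to C5. This methylthio group is one of three neighbours of C5. The other two are S2, joined by a double bond, and O3, joined by a single bond. S2 carries nothing but C5. O3 is bonded to C1, a methylene carbon with two hydrogens, and C1 is bonded to C7.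

C7 carries four different groups as drawn: C1, H7, a methyl group and a trifluoromethyl group. It is a stereocentre in the reactant. The trifluoromethyl group therefore stands directly on a reacting atom, on the carbon that gives up H7, and the methyl group stands beside it on that same carbon.

Two molecules come out of the step. One product, `CS[C:5](=[O:3])[SH:2]`, has O3 doubly bonded to C5, and S2 now carries the former H7. The methylthio group stays on C5, just as it was drawn in the reactant. The other product, `[CH2:1]=[C:7](C)C(F)(F)F`, is an alkene. C1 is its methylene end and still has its two hydrogens. C7 is its substituted end, still bearing the methyl and trifluoromethyl groups, and in the alkene it is no stereocentre. All three species are neutral as drawn.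

H7 moves from C7 to S2, and the chain between these two atoms runs through C1, O3 and C5. At the saddle point the reacting atoms H7, S2, C5, O3, C1 and C7 form a ring of six atoms.

At B3LYP-D3(BJ)/def2-SVP in the gas phase: electronic energies, counted from the minimum at the reactant end of the path; a bond's progress is the share made of its change in Wiberg bond order between the path's two ends. The step has a barrier of 40.6 kcal/mol and a reaction energy of +8.5 kcal/mol. The saddle point in numbers: H7-S2 1.73 Å (bond order 0.39), H7-C7 1.28 Å (bond order 0.51) and C1-O3 2.00 Å (bond order 0.36).

At the saddle point the three forming and breaking bonds have come 48% of their way on the mean; its class, 110 steps computed alike, has a median of 46%, with eight of ten from 41% to 50%: this step lies inside that span. Of these steps the half with a reaction energy of +5.0 kcal/mol or under has its saddle points at a median of 44%, the other half at 47%: in this class the bonds have come less far at the saddle points of the less uphill steps; this step is of the more uphill half. Three classes computed alike, in the order of their median reaction energies, each with that median and with the median of how far the bonds have come at its saddle points: 69 steps of the kind a 1,3-dipolar cycloaddition of a nitrile ylide to an alkyne: -89.7 kcal/mol, 17%; 376 steps of the kind a [2+2] cycloaddition of a ketene with a carbonyl compound to a beta-lactone: -30.4 kcal/mol, 34%; this step's own class, 110 steps: +5.0 kcal/mol, 46%. On a next step of this step's class allow for 5 points to either side of the class's median: eight of ten or more of its steps lie within that; less far the less uphill that next step is.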